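At the reactant end of the path stands `C[CH2:4][C:8](=[O:9])[N-:7][N+:6](C)(C)C`. Read along the chain: a methyl carbon, the methylene carbon C4, then the acyl carbon C8, which bears the oxygen O9 and is joined to N7. N7 carries a negative formal charge and is bonded to N6, which carries a positive formal charge and three methyl groups. The molecule as a whole is neutral, and C4 is bonded to no nitrogen.

The reaction as drawn is `C[CH2:4][C:8](=[O:9])[N-:7][N+:6](C)(C)C>>C[CH2:4][N:7]=[C:8]=[O:9].C[N:6](C)C`. The step drawn here, read from left to right, is a Curtius-type rearrangement of an N-acyl aminimide, the carbon group passing from the acyl carbon to nitrogen as the tertiary amine leaves. Comparing the two sides, C4-C8 breaks, N7-N6 breaks, and C4-N7 forms as a new bond. C8 stays bonded to N7 and to O9, and C8-N7 rises to a double bond. Two molecules stand on the right: one holds the chain of C4, N7, C8 and O9, and the other is the amine around N6, with its three methyl groups in place. The formal charges on N7 and N6 are gone from the drawing.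

Two of the three drawn bonds end at C4, and two end at N7. Unless something else is named, an energy here is an electronic energy at B3LYP-D3(BJ)/def2-SVP in the gas phase, and a barrier is counted from the minimum at the reactant end of the path. Also, by bond order is meant the Wiberg bond order in the IAO basis. Look at C4, N7 and N6 on the calculated path: at 24% of the stretch of the path in which the bonds change the electronic energy at B3LYP-D3(BJ)/def2-SVP in the gas phase is 22.9 kcal/mol above the minimum at the reactant end of the path, with C4-N7 at 2.21 Å (bond order 0.09), C4-C8 at 1.60 Å (0.82), N7-N6 at 1.95 Å (0.59).

Where does the transition state lie? The transition state comes at 46% of the stretch of the path in which the bonds change. Judged by how far the bond changes have come at the transition state, 52% on average (under 40% early, over 60% late), the transition state is central; the per cent of the stretch says where it lies on the way, which is another measure.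

How high is that transition state? The calculation gives a barrier in electronic energy above the minimum at the reactant end of the path at B3LYP-D3(BJ)/def2-SVP in the gas phase that comes to 32.3 kcal/mol. Beside it stands a barrier in electronic energy above the minimum at the reactant end of the path at ωB97M-V/def2-TZVP//B3LYP-D3(BJ)/def2-SVP in the gas phase that comes to 36.4 kcal/mol.

Do the bonds change together or one after the other? Along the path N7-N6 changes before C4-N7, and along the path C4-C8 lags behind N7-N6. Along the path the bonds change in one stage.

At what point of the stretch does each of the three bonds reach the midpoint of its change? N7-N6 reaches half of its change at 31% of the stretch of the path in which the bonds change, C4-C8 reaches half of its change at 48% of that stretch, and C4-N7 reaches half of its change at 58% of that stretch.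

How does N7-N6 stand against the other two bonds at the transition state? N7-N6 is further along than C4-N7 at the transition state. At the transition state, N7-N6 is further along than C4-C8.

Then look again at C4-N7, C4-C8 and N7-N6: at 98% of the stretch of the path in which the bonds change the electronic energy at B3LYP-D3(BJ)/def2-SVP in the gas phase is 4.6 kcal/mol below the minimum at the reactant end of the path, with C4-N7 at 1.52 Å (bond order 0.88), C4-C8 at 2.11 Å (0.06), N7-N6 at 2.76 Å (0.01). At 98% of that stretch the path is not yet at its end: the energy there lies 22.3 kcal/mol above the minimum at the product end of the path. The step as drawn comes with a -26.9 kcal/mol reaction energy in electronic energy between the minima at the two ends of the path at B3LYP-D3(BJ)/def2-SVP in the gas phase.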